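I start from the drawing: `N[C@H:5]([N:2]=[C:3]=O)[C:8](=O)O>>N/[CH:5]=[N:2]/[C:3](=O)[C:8](=O)O`. What sits where? C5 carries an amino group, a hydrogen, N2 and the carboxyl carbon C8. N2 belongs to an isocyanate group. C3 is the central carbon of that group, with its oxygen double-bonded. C8 holds the carboxyl oxygens. On the right, N2 still sits between C5 and C3, and C3 now has C8 on it. I commit to the list of changes. C8-C3 forms. C5-C8 breaks. C5-N2 rises to a double bond. N2-C3 drops to a single bond. The carboxyl group moves from C5 to C3 in this step.

From these structures one would expect the electrophilic C3 to draw the carboxyl carbon across. The amino group on C5 should help the leaving end. The forecaster pictured C8 bonded partly to C5 and partly to C3 at once. That bridge should mean one transition state and no intermediate. The forecaster reasoned that the bond forming at C3 and the bond breaking at C5 would progress together. It argued that the amino group and the electrophilic C3 would lower the cost of the shift. The forecaster judged the barrier from that lowered cost. It concluded that the transition state would be central.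

Now I turn to the calculation. What follows is electronic energy at B3LYP-D3(BJ)/def2-SVP in the gas phase wherever nothing else is named, with each barrier counted from the minimum at the reactant end of the path. The charges are IAO charges and the bond orders are of Wiberg's kind, in the IAO basis.

I take C8, between C3 and C5, as my gauge. At 1% of the stretch of the path in which the bonds change the electronic energy at B3LYP-D3(BJ)/def2-SVP in the gas phase is 21.8 kcal/mol above the minimum at the reactant end of the path, with C8-C3 at 2.51 Å (bond order 0.01), C5-C8 at 1.75 Å (0.80).

Where does the transition state lie? The transition state lies at 56% of the stretch of the path in which the bonds change. The blind forecast that the transition state would be central holds: judged by how far the bond changes have come, the transition state is central.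

At the saddle point I find a 59.2 kcal/mol barrier in electronic energy above the minimum at the reactant end of the path at B3LYP-D3(BJ)/def2-SVP in the gas phase. Beside it stands a 59.6 kcal/mol barrier in electronic energy above the minimum at the reactant end of the path at ωB97M-V/def2-TZVP//B3LYP-D3(BJ)/def2-SVP in the gas phase. As for the height, the blind forecast of 32.0 kcal/mol for the barrier in electronic energy above the minimum at the reactant end of the path at B3LYP-D3(BJ)/def2-SVP in the gas phase was 27.2 kcal/mol too low.

The sequence of the two bond changes comes next. The blind forecast that the two bonds would change together along the path is left without a verdict here.

And the path as a whole? The forecast that the path would run in one stage holds: the path has a single stage.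

I go back to C8-C3 and C5-C8 once more. At 99% of the stretch of the path in which the bonds change the electronic energy at B3LYP-D3(BJ)/def2-SVP in the gas phase is 32.7 kcal/mol above the minimum at the reactant end of the path, with C8-C3 at 1.69 Å (bond order 0.78), C5-C8 at 2.44 Å (0.02). The point at 99% of that stretch is not the path's end: its energy stands 31.6 kcal/mol above the minimum at the product end of the path. The calculation gives a reaction energy in electronic energy between the minima at the two ends of the path at B3LYP-D3(BJ)/def2-SVP in the gas phase that comes to 1.1 kcal/mol.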